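The question is which bonds change in `CO[C:8](=[S:7])[O:5][c:9]1ccc(C(C)=O)cc1>>CO[C:8]([S:7][c:9]1ccc(C(C)=O)cc1)=[O:5]` and how high the barrier of this step is. In the reactant `CO[C:8](=[S:7])[O:5][c:9]1ccc(C(C)=O)cc1`, C8 carries a methoxy group, a double bond to S7 and a single bond to O5, and O5 joins C8 to C9. C9 is a carbon of a six-membered benzene ring, and an acetyl group stands on the ring carbon para to C9. S7 is bonded to C8 alone and lies two atoms from C9, along the chain through C8 and O5. As drawn, from left to right, this step is a 1,3 shift of an aryl group from oxygen to sulfur in O-aryl thiono compounds. C9-O5 breaks, and C9-S7 forms. O5-C8 rises to a double bond, and C8-S7 drops to a single bond. In the product `CO[C:8](=[O:5])[S:7][c:9]1ccc(C(C)=O)cc1`, S7 is bonded to C8 and C9 and stands between the carbonyl carbon and the ring, and O5, bonded to C8 alone, is the carbonyl oxygen. Barriers from the reactant at its lowest located minimum, in electronic energy, in the gas phase, on geometries optimised at B3LYP-D3(BJ)/def2-SVP. Between B3LYP-D3(BJ)/def2-SVP and ωB97M-V/def2-TZVP this step's barrier moves by +1.4 kcal/mol: from 41.8 kcal/mol to 43.2 kcal/mol. Computed alike, 253 steps of its class show a median move of +1.6 kcal/mol; eight of ten are found in the span from +1.0 kcal/mol to +2.2 kcal/mol: this step lies inside that span. The ωB97M-V/def2-TZVP barrier of a next step computed alike is estimated from its B3LYP-D3(BJ)/def2-SVP barrier by adding the class's median, and 0.6 kcal/mol is the allowance: for eight of ten or more of the counted steps the allowance was enough. By themselves this step's two barriers differ by 1.4 kcal/mol; with the median added the sum reads 43.4 kcal/mol and misses by 0.2 kcal/mol: within the allowance. This step is itself among the 253 steps counted.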